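Student: What exactly changes in this step, and which atoms does it touch?

Tutor: Let us start from the drawing, `[CH2:5]=[CH:6][CH:9]=[CH2:7].O=C1C[C:2](=[CH2:3])C(=O)O1>>O=C1C[C@@:2]2(C(=O)O1)[CH2:7][CH:9]=[CH:6][CH2:5][CH2:3]2`.

As drawn, from left to right, this step is a Diels-Alder reaction.

Look at the groups at the reacting atoms. On the left stands `[CH2:5]=[CH:6][CH:9]=[CH2:7]`, an open chain of four carbons in the order C5, C6, C9, C7, carrying nothing but hydrogen: C5 and C7 are methylene ends, and C6 and C9 each bear one hydrogen. Its partner `[CH2:3]=[C:2]1CC(=O)OC1=O` is a five-membered ring of four carbons and one oxygen, and both carbons bonded to that ring oxygen carry a carbonyl group. C2 is a ring carbon. One of its ring neighbours is a carbonyl carbon, the other a methylene group, and outside the ring it is double-bonded to C3, a methylene end. On the right stands the product `O=C1C[C@:2]2([CH2:7][CH:9]=[CH:6][CH2:5][CH2:3]2)C(=O)O1`. C5-C3 and C7-C2 are the new bonds. C5-C6, C9-C7 and C3-C2 each drops to a single bond, and C6-C9 rises to a double bond. A new six-membered ring closes through C2, C3, C5, C6, C9 and C7. C2 belongs to both rings and has four carbon neighbours.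

The two levels differ in how the energy is computed, not in the structures: the geometries are those of B3LYP-D3(BJ)/def2-SVP; the energies are electronic, in the gas phase; by reaction energy is meant the difference between the separate, relaxed molecules of the two sides.

At M06-2X/def2-TZVP this step's reaction energy is -46.0 kcal/mol; at ωB97M-V/def2-TZVP it is -47.9 kcal/mol; the shift is -1.9 kcal/mol.

In this class, with 4,069 steps counted, the shift has its median at -2.7 kcal/mol; -4.1 kcal/mol to -1.8 kcal/mol holds eight of ten; this step, one of those counted, lies inside that span.

With a further step of this class in hand, take 2.7 kcal/mol off the value at M06-2X/def2-TZVP, and the result estimates that step's reaction energy at ωB97M-V/def2-TZVP, with a margin of 1.4 kcal/mol (how far that span reaches from its median); it is the shift's spread that the margin measures: how near either level comes to the true value is another matter.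

Worked on this step, -46.0 kcal/mol less 2.7 kcal/mol makes -48.7 kcal/mol, against -47.9 kcal/mol at ωB97M-V/def2-TZVP, a gap of 0.8 kcal/mol, inside the margin.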